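`CC(=O)[N-:6]/[N+:1](C)=[N:9]/C.C[CH:7]=[CH2:8]>>CC(=O)[N:6]1[N:1](C)[N:9](C)[CH2:8][C@H:7]1C`

`CC(=O)[N-:6]/[N+:1](C)=[N:9]/C.COC(=O)[CH:7]=[CH2:8]>>COC(=O)[C@H:7]1[N:6](C(C)=O)[N:1](C)[N:9](C)[CH2:8]1`

The two reactions drawn here belong to one class: read from left to right, each is a 1,3-dipolar cycloaddition of an azimine to an alkene.

One group separates the two drawings: C7 of the alkene carries a methyl group in the methyl member and a methoxycarbonyl group in the methoxycarbonyl member. The azimine is the same in both, a chain of three nitrogens running N6, N1, N9. N6 bears an acetyl group and the formal negative charge, N1 bears a methyl group and the formal positive charge, and N9 bears a methyl group and is double-bonded to N1. The alkene is propene in the methyl member and methyl acrylate in the methoxycarbonyl member. Its double bond is C8-C7, with C8 as the bare methylene end. In both members, N9-C8 forms and N6-C7 forms, tying the two ends of the nitrogen chain to the two alkene carbons. C8-C7 drops to a single bond, and so does N9-N1. The varied group sits directly on C7, an atom that takes one of the new bonds. Each product is a neutral five-membered triazolidine ring made of N6, N1, N9, C8 and C7. The acetyl group stays on N6 and the methyl groups stay on N1 and N9, C8 is a ring methylene, and C7 is a stereocentre holding the varied group.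

The energies in both media rest on the geometries optimised in the gas phase; gaps of 1.0 kcal/mol or less are left uncalled; either member's barrier starts from the separated molecules; every barrier below is an electronic energy at B3LYP-D3(BJ)/def2-SVP. The members are compared by their exo transition states, and the endo ones are left out. In the gas phase the barrier is 6.5 kcal/mol for the methyl member and 3.4 kcal/mol for the methoxycarbonyl member; between the two lies a gap of 3.1 kcal/mol, the methoxycarbonyl member being the lower. The methyl member's barrier stands at 8.5 kcal/mol and the methoxycarbonyl member's at 5.2 kcal/mol in a conductor-like polarizable continuum model of toluene; the methoxycarbonyl member's is the lower by 3.3 kcal/mol. The barriers move by +2.0 kcal/mol for the methyl member and by +1.8 kcal/mol for the methoxycarbonyl member between the gas phase and the conductor-like model of toluene; the gap, the methoxycarbonyl member's barrier less the methyl member's, goes from -3.1 kcal/mol to -3.3 kcal/mol: a move of 0.2 kcal/mol. Among 133 counted pairs that 124 reactions of the class form, by size, the median move is 2.7 kcal/mol for a barrier and 0.5 kcal/mol for a gap, and eight gaps of ten move by 1.0 kcal/mol or less; the order that is called in the gas phase, in 78 pairs, stands in the conductor-like model of toluene in 62, is turned round in none and is too close to call in 16; this pair is among those counted. As for a further pair of this class, the gap in the gas phase stands for the gap in the conductor-like model of toluene, give or take 1.0 kcal/mol in eight cases of ten; a barrier by itself moves by 2.7 kcal/mol in the median, at least twice as far as a gap (0.5 kcal/mol); the 1.0 kcal/mol comes from the spread of the gaps' moves and says nothing of the error of the continuum model. This pair's gap moves by 0.2 kcal/mol, within the allowance of 1.0 kcal/mol; the methoxycarbonyl member has the lower barrier in the gas phase and in the conductor-like model of toluene alike: the order holds.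

How often such an estimate holds was counted on some computed cases of the class; for further cases it may hold less often.

Outside that comparison, on the same geometries, the more reliable ωB97M-V/def2-TZVP gives gas-phase barriers of 13.2 kcal/mol for the methyl member and 11.3 kcal/mol for the methoxycarbonyl member.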